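`N#CC[C:2]1=[CH:4][C@@H:6](c2ccccc2)[N:1]=[N:5][CH2:8]1>>N#CC[C:2](/[CH:4]=[CH:6]/c1ccccc1)=[CH2:8].[N:1]#[N:5]`

`O=C[C:2]1=[CH:4][C@H:6](c2ccccc2)[N:1]=[N:5][CH2:8]1>>O=C[C:2](/[CH:4]=[CH:6]/c1ccccc1)=[CH2:8].[N:1]#[N:5]`

The pair shown is made of two reactions of a single class: each time, from left to right as drawn, a retro-Diels-Alder loss of dinitrogen from a 3,6-dihydropyridazine to a diene.

The single change: C2 carries a cyanomethyl group in the cyanomethyl member and a formyl group in the formyl member. Left-hand side, each member: one molecule, a six-membered ring bearing a phenyl group. Round the ring the atoms run N1, N5, C8, C2, C4, C6 and back to N1, with double bonds at N5-N1 and C4-C2, a methylene at C8 and the phenyl on C6. Right-hand side, each member: two molecules. One is dinitrogen, made of N1 and N5. The other is an open-chain diene with C8, C2, C4 and C6 in a row, C8 being its methylene end. Gone in both reactions: C6-N1 and C8-N5 break, so the ring opens and the nitrogens leave the carbon chain. New in both: C6-C4 rises to a double bond, C2-C8 rises to a double bond and N5-N1 rises to a triple bond, while C4-C2 drops to a single bond. The varied group stays bonded to C2 on both sides, so it sits on an atom whose bonds change. That atom is next to C8, one end of a breaking bond, and two bonds from C6, the end of the other. The cyanomethyl group joins C2 through its methylene carbon, the formyl group through its carbonyl carbon.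

Reactants and products keep their gas-phase structures, and the solvent model is applied to these in a single-point calculation; either member's reaction energy is a difference between the separate, relaxed molecules of the two sides: right-hand side less left-hand side; the four reaction energies are electronic energies, computed at B3LYP-D3(BJ)/def2-SVP; lower means further towards the negative; at 1.0 kcal/mol or less apart, two reaction energies are too close to call.

In the gas phase the cyanomethyl member shows a reaction energy of -36.8 kcal/mol, the formyl member one of -36.0 kcal/mol: a difference of 0.8 kcal/mol, too close to call.

The reaction energies in a conductor-like polarizable continuum model of acetonitrile are -34.0 kcal/mol (the cyanomethyl member) and -32.8 kcal/mol (the formyl member); the two differ by 1.2 kcal/mol, with the cyanomethyl member the lower.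

On paper, the formyl member's reaction forwards and the cyanomethyl member's backwards add up to an exchange, whose energy is the formyl member's reaction energy less the cyanomethyl member's.

The shifts from the gas phase to the conductor-like model of acetonitrile are +2.8 kcal/mol (the cyanomethyl member) and +3.2 kcal/mol (the formyl member); the difference between the two changes by 0.4 kcal/mol, from +0.8 kcal/mol to +1.2 kcal/mol.

Within the class (315 counted pairs from 253 reactions), the median shift of a reaction energy is 3.2 kcal/mol in size, the median change of a difference 0.4 kcal/mol; eight in ten differences change by 0.8 kcal/mol or less; 240 pairs can be ranked in the gas phase, and in the conductor-like model of acetonitrile the ranking is unchanged in 221, reversed in 1 and lost, as too close, in 18; this pair is one of the pairs counted for the class.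

Looking ahead to the next pair of this class, take the difference as it stands in the gas phase and use that value in the conductor-like model of acetonitrile: eight pairs out of ten stay within 0.8 kcal/mol; the ranking is kept in 221 of 240 ranked pairs; single reaction energies are shifted at least twice as much, 3.2 kcal/mol against 0.4 kcal/mol in the median; whether the continuum model is right in itself, these counts do not say.

Held against that rule, this pair's difference changes by 0.4 kcal/mol, within the rule's 0.8 kcal/mol; no ranking can be given in the gas phase; in the conductor-like model of acetonitrile the cyanomethyl member is the lower.

How often such an estimate holds was counted on some computed cases of the class; for further cases it may hold less often.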